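Two bonds have to be made and none broken in `F[C:1][F:5].CC[C:4]#[C:9]c1ccc(C(C)=O)cc1>>CC[C:4]1=[C:9](c2ccc(C(C)=O)cc2)[C@:1]1(F)[F:5]`: C1-C4 and C1-C9. The step drawn here, read from left to right, is an addition of a singlet carbene to an alkyne (a cyclopropene forms). The carbene `F[C:1][F:5]` is a single carbon atom, C1, with two fluorine atoms on it, one of them F5, and no further substituent. C1 therefore starts with two bonds. The alkyne `CC[C:4]#[C:9]c1ccc(C(C)=O)cc1` has its triple bond between C4 and C9, and neither of these carbons bears a hydrogen atom. C4 carries an ethyl group. C9 carries a benzene ring, and an acetyl group stands on the ring carbon opposite the one joined to C9. The two alkyne carbons thus bear different groups: an alkyl chain on C4, an aryl ring on C9. The ketone carbonyl, the ethyl group and the benzene ring take part in no drawn bond change. No atom leaves either molecule, and the product holds every atom of both. C1 receives two new bonds, one to each alkyne carbon, and ends with four bonds. C4 and C9 each receive one new bond. C4-C9 drops to a double bond, so each of these two carbons still has a bond order sum of four. The product `CC[C:4]1=[C:9](c2ccc(C(C)=O)cc2)[C:1]1(F)[F:5]` contains a new three-membered ring of C1, C4 and C9, in which C1 bears both fluorine atoms, C4 the ethyl group and C9 the aryl ring. Both barriers are electronic energies in the gas phase, counted from the complex of the two partners, on geometries from B3LYP-D3(BJ)/def2-SVP. A complex of the two molecules lies 5.9 kcal/mol below them at B3LYP-D3(BJ)/def2-SVP, and the saddle point 0.9 kcal/mol below them: counted from the separated molecules the barrier would be negative, so the barriers here count from the complex. Keep basis-set superposition in mind: with a double-zeta basis, partners that sit close use each other's basis functions, so the complex and the saddle point both come out a few kcal/mol too low relative to the separated molecules. This step's barrier reads 5.0 kcal/mol at B3LYP-D3(BJ)/def2-SVP and 4.6 kcal/mol at B3LYP-D3(BJ)/def2-TZVP, a move by -0.4 kcal/mol. In its class, 111 steps computed alike, the same change comes to +0.6 kcal/mol in the median and to between 0.0 kcal/mol and +1.1 kcal/mol in eight of ten: this step lies under the lower end of that span. In eight of ten or more of these steps the class's median, added to the barrier at B3LYP-D3(BJ)/def2-SVP, gave the barrier at B3LYP-D3(BJ)/def2-TZVP to within 0.6 kcal/mol: on a next step of the class computed alike allow for that much. For this step the sum did not come within the allowance: 5.6 kcal/mol, 1.0 kcal/mol from its barrier at B3LYP-D3(BJ)/def2-TZVP; with nothing added the two barriers lie 0.4 kcal/mol apart; this step is itself among the 111 steps counted.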